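The bonds at stake in `C#[C:5][C@@H:7](C)/[N:8]=[NH+:6]/[C-:4](C)C>>C#[C:5][C:4](C)(C)[NH:6]/[N:8]=[CH:7]\C` are C4-C5, which forms, and C7-C5, which breaks. Take nothing here on trust and read the drawing atom by atom. C5 is the inner carbon of the terminal alkyne. In the reactant it is bonded to C7, which also carries a methyl group, a hydrogen and N8. C7 is a stereocentre as drawn. C4 carries two methyl groups and the formal negative charge, and it is bonded to N6, which carries a hydrogen and the formal positive charge. The chain C7, N8, N6, C4 links the two carbons that trade the alkyne. In the product, C4 holds two methyl groups, the alkyne and N6, while C7 keeps its methyl group and its hydrogen. C7-N8 rises to a double bond, and N6-N8 drops to a single bond. The product as drawn carries no formal charge. So the alkyne has to pass from C7 to C4, across the two nitrogens.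

A sceptic asks three things of this drawing. How high is the barrier to that move, where does the transition state lie, and what is the reaction energy?

Before any number, the terms have to be plain. The level is B3LYP-D3(BJ)/def2-SVP in the gas phase and the energies are given in electronic energy, unless something else is named; a barrier is counted from the minimum at the reactant end of the path. Charges are IAO charges and bond orders are Wiberg bond orders in the IAO basis.

Start with the migrating carbon C5: how long are C4-C5 and C7-C5 at the opening point of the stretch in which the bonds change, and what are their bond orders there? In the calculation, 3% into the stretch of the path in which the bonds change, the electronic energy at B3LYP-D3(BJ)/def2-SVP in the gas phase stands at 37.7 kcal/mol above the minimum at the reactant end of the path; C4-C5 is 2.44 Å long (bond order 0.07), C7-C5 is 1.53 Å long (0.97).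

Where, then, does the transition state lie? The transition state comes at 40% of the stretch of the path in which the bonds change. Judged by how far the bond changes have come, the transition state is early.

And how high does it stand? The calculation finds a barrier in electronic energy above the minimum at the reactant end of the path at B3LYP-D3(BJ)/def2-SVP in the gas phase that comes to 51.6 kcal/mol. Beside it stands a barrier in electronic energy above the minimum at the reactant end of the path at ωB97M-V/def2-TZVP//B3LYP-D3(BJ)/def2-SVP in the gas phase that comes to 51.8 kcal/mol. Along the path the bonds change in one stage.

At the other side of the stretch, how long are C4-C5 and C7-C5? Here, 97% into the stretch of the path in which the bonds change, the electronic energy at B3LYP-D3(BJ)/def2-SVP in the gas phase stands at 16.0 kcal/mol above the minimum at the reactant end of the path; C4-C5 is 1.53 Å long (bond order 0.97), C7-C5 is 2.30 Å long (0.09). The point at 97% of that stretch is not the path's end: its energy stands 32.6 kcal/mol above the minimum at the product end of the path. The step as a whole carries a reaction energy of -16.6 kcal/mol in electronic energy between the minima at the two ends of the path at B3LYP-D3(BJ)/def2-SVP in the gas phase.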